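`N#CC[N:1]=[N+:7]=[N-:4].O=[N+]([O-])[CH:5]=[CH2:8]`

Bonds before anything else. N1-C5 forms. N4-C8 forms. Those are the two new bonds, and no bond of the drawing breaks outright.

I look at the molecules. The azide is `N#CC[N:1]=[N+:7]=[N-:4]`. N1 carries the cyanomethyl group, N7 is the middle nitrogen with the formal positive charge, N4 is the terminal nitrogen with the formal negative charge. The alkene is `O=[N+]([O-])[CH:5]=[CH2:8]`. C5 carries the nitro group, C8 is the methylene end. I pair the ends: the substituted nitrogen goes to the nitro-bearing carbon, the terminal nitrogen goes to the methylene carbon.

What happens to the old bonds? N1-N7 drops to a single bond. C5-C8 drops to a single bond. The product is `N#CC[N:1]1[N:7]=[N:4][CH2:8][C@H:5]1[N+](=O)[O-]`, a ring of five atoms as drawn, with the nitro group on the carbon next to N1.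

At the saddle point the reacting atoms N1, N7, N4, C8 and C5 form a ring of five atoms. I commit to that as the step.

Now the bookkeeping. The saddle point and the minima on both sides were optimised at B3LYP-D3(BJ)/def2-SVP. Every other level is a single point on those geometries. My convention: unless something else is named, an energy here is an electronic energy at B3LYP-D3(BJ)/def2-SVP in the gas phase, and a barrier is counted from the separated molecules.

What is open? How does the barrier of this step differ when the level is changed? By how much, and in which direction? What does the reaction energy come to at each level?

Shifts come before absolute values. Taking the second functional in my list, set against B3LYP-D3(BJ)/def2-SVP, M06-2X/6-311+G(d,p)//B3LYP-D3(BJ)/def2-SVP raises the barrier, counted from the separated molecules, by 4.6 kcal/mol, both in electronic energy in the gas phase. Taking the third, set against B3LYP-D3(BJ)/def2-SVP, ωB97M-V/def2-TZVP//B3LYP-D3(BJ)/def2-SVP raises the barrier, counted from the separated molecules, by 6.5 kcal/mol, both in electronic energy in the gas phase.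

Next, the barriers themselves. To start at the geometry's own level, the calculation finds a 10.3 kcal/mol barrier in electronic energy above the separated molecules at B3LYP-D3(BJ)/def2-SVP in the gas phase. With the other basis set I have a 9.3 kcal/mol barrier in electronic energy above the separated molecules at B3LYP-D3(BJ)/6-31G(d)//B3LYP-D3(BJ)/def2-SVP in the gas phase. Then comes a 14.9 kcal/mol barrier in electronic energy above the separated molecules at M06-2X/6-311+G(d,p)//B3LYP-D3(BJ)/def2-SVP in the gas phase. The remaining entry is a 16.8 kcal/mol barrier in electronic energy above the separated molecules at ωB97M-V/def2-TZVP//B3LYP-D3(BJ)/def2-SVP in the gas phase.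

The reaction energies get the same order of levels. For ring formation the computed result is a reaction energy in electronic energy between the separate, relaxed molecules of the two sides at B3LYP-D3(BJ)/def2-SVP in the gas phase that comes to -31.8 kcal/mol. The single point beside it has a reaction energy in electronic energy between the separate, relaxed molecules of the two sides at B3LYP-D3(BJ)/6-31G(d)//B3LYP-D3(BJ)/def2-SVP in the gas phase that comes to -32.5 kcal/mol. I then note a reaction energy in electronic energy between the separate, relaxed molecules of the two sides at M06-2X/6-311+G(d,p)//B3LYP-D3(BJ)/def2-SVP in the gas phase that comes to -34.7 kcal/mol. I close the list with a reaction energy in electronic energy between the separate, relaxed molecules of the two sides at ωB97M-V/def2-TZVP//B3LYP-D3(BJ)/def2-SVP in the gas phase that comes to -33.7 kcal/mol.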